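Notes on this step, for later use: `CC(C)(C)C[C:8](C)=[O+:7][BH3-:3]>>CC(C)(C)C[C@H:8](C)[O:7][BH2:3]`.

The forecaster thought that the cationic oxygen would leave C8 with a large positive charge and make it a good place for a hydride to land. It reasoned that the negatively charged boron would give up a hydride readily.

As drawn, from left to right, this step is a hydride shift from boron to carbon in the Lewis adduct of a borane and a carbonyl compound.

Now what the drawing itself says. In the reactant B3 is bonded to O7 and carries H3 plus two further hydrogens. C8 is double-bonded to O7 and also carries a methyl group and a neopentyl group. O7 has a formal positive charge and B3 a formal negative one. In the product the former H3 is on C8, two hydrogens remain on B3, and neither O7 nor B3 has a formal charge. The drawing has H3-C8 forming and B3-H3 breaking in the same step, and C8-O7 drops to a single bond. B3 and O7 are bonded on both sides of the arrow.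

Back to the forecast. The forecaster pictured H3 bridging B3 and C8 at once. It reasoned that the angle at O7 would have to close for that to happen. It expected the closing to cost energy. It thought that the neopentyl branch, one carbon removed from C8, would interfere very little. On the other side of the ledger, the forecaster judged that a charge-separated reactant would give a neutral product with a strong bond between boron and oxygen and a new bond from C8 to H3. It reasoned that boron would also stabilise the developing alkoxide. The forecaster concluded that a gas-phase barrier would come out of that cost and that gain. At the saddle point it expected a central transition state. B3-H3 should be moderately stretched by then, and H3-C8 should still be long.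

Now the energies. The level is ωB97M-V/def2-TZVP//B3LYP-D3(BJ)/def2-SVP in the gas phase and the energies are given in electronic energy, unless something else is named; a barrier is counted from the reactant at its lowest located minimum. Over the whole step the calculation has a reaction energy of -30.9 kcal/mol in electronic energy between the separate, relaxed molecules of the two sides at ωB97M-V/def2-TZVP//B3LYP-D3(BJ)/def2-SVP in the gas phase.

Next, the climb itself. Keeping the structures of the saddle point and of the minima on both sides as B3LYP-D3(BJ)/def2-SVP gave them, the barrier in electronic energy above the reactant at its lowest located minimum in the gas phase is 17.1 kcal/mol at B3LYP-D3(BJ)/def2-SVP, 16.9 kcal/mol at B3LYP/6-31G(d), 16.2 kcal/mol at B3LYP-D3(BJ)/def2-TZVP, 16.2 kcal/mol at ωB97X-D/def2-TZVP and 15.3 kcal/mol at ωB97M-V/def2-TZVP. The blind forecast of 12.0 kcal/mol for the barrier in electronic energy above the reactant at its lowest located minimum at ωB97M-V/def2-TZVP//B3LYP-D3(BJ)/def2-SVP in the gas phase lies 3.3 kcal/mol under the calculated value.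

Two continuum media go into these notes as well. Going from the gas phase to the SMD (solvation model based on density) continuum model of toluene at B3LYP-D3(BJ)/def2-SVP, in electronic energy, raises the barrier, counted from the reactant at its lowest located minimum, by 1.7 kcal/mol. Going from the gas phase to the SMD (solvation model based on density) continuum model of acetonitrile at B3LYP-D3(BJ)/def2-SVP, in electronic energy, raises the barrier, counted from the reactant at its lowest located minimum, by 3.5 kcal/mol.

On to the geometry, beginning with the new bond to carbon. The finished bond shows H3-C8 at 1.10 Å at the product end of the path. The optimised saddle point has H3-C8 at 2.08 Å at the transition state. The forecast of 1.45 Å for H3-C8 is 0.63 Å shorter than the calculated value.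

On the boron side, the path starts from B3-H3 at 1.23 Å at the reactant end of the path, and the saddle point has B3-H3 at 1.24 Å at the transition state. The forecast of 1.35 Å for B3-H3 is 0.11 Å longer than the calculated value.

Electronic structure next. Bond orders are Wiberg bond orders in the IAO basis and charges are IAO charges, at B3LYP-D3(BJ)/def2-SVP. The two bonds that the drawing makes and breaks come with a bond order of 0.06 for H3-C8 at the transition state and a bond order of 0.88 for B3-H3. The carbonyl bond and the boron-oxygen bond come with a bond order of 1.45 for C8-O7 and a bond order of 0.54 for B3-O7.

Charges go in pairs, reactant end beside saddle point. For boron the pair is -0.27 e on B3 at the reactant end of the path and -0.20 e on B3 at the transition state. For the carbonyl carbon it is 0.41 e on C8 at the reactant end of the path and 0.46 e on C8 at the transition state. For the migrating hydrogen it is -0.04 e on H3 at the reactant end of the path and -0.03 e on H3 at the transition state.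

How far have the two drawn bonds come at the saddle point? H3-C8 has covered 4% of the way to its product bond order, and B3-H3 has covered 8% of the way to its product bond order. On average the two forming and breaking bonds stand at 6% of their change in bond order. Comparing the pair, at the transition state, B3-H3 and H3-C8 are about equally far along. For the overall course, the path runs in one stage. The blind forecast that the transition state would be central does not hold: the saddle point is early.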